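In `C[C:6](C#N)=[N+:5]=[N-:9].C[C:4](C)=[N:2]CC#N>>C[C@:6]1(C#N)[N:5]=[N:9][N:2](CC#N)[C:4]1(C)C`, which bonds have to be made and which broken? Read the labels with me. C6-C4 forms and N9-N2 forms: those are the two new bonds. C6-N5 drops to a single bond, and C4-N2 drops to a single bond. Nothing leaves either molecule. As drawn, from left to right, this step is a 1,3-dipolar cycloaddition of a diazo compound to an imine.

What do you see in the product? It has a ring of five atoms: C6, N5, N9, N2 and C4. C6 carries a methyl group and a cyano group, C4 carries two methyl groups, and N2 carries the cyanomethyl group that it brought along. Between the two sides stands a saddle point, and there the reacting atoms form a ring of five atoms.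

Where do the structures come from? The saddle point and the minima on both sides were optimised at B3LYP-D3(BJ)/def2-SVP, in gas phase. Every other level you meet today is a single point on those structures. So you have two questions in front of you. How high is the barrier at the level of the geometry, and how far does the number differ at each other level?

From now on, unless the sentence names something else, read every energy as electronic energy at B3LYP-D3(BJ)/def2-SVP in the gas phase and every barrier as measured from the separated molecules. Start with the level of the geometry. The saddle point carries a 20.1 kcal/mol barrier in electronic energy above the separated molecules at B3LYP-D3(BJ)/def2-SVP in the gas phase. And the overall step? It comes with a reaction energy of -20.0 kcal/mol in electronic energy between the separate, relaxed molecules of the two sides at B3LYP-D3(BJ)/def2-SVP in the gas phase.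

Now keep the structures and change the level. What height do you read for the saddle point at your next stop? You get a 30.4 kcal/mol barrier in electronic energy above the separated molecules at B3LYP/6-31G(d)//B3LYP-D3(BJ)/def2-SVP in the gas phase. The overall step has a reaction energy of -10.2 kcal/mol in electronic energy between the separate, relaxed molecules of the two sides at B3LYP/6-31G(d)//B3LYP-D3(BJ)/def2-SVP in the gas phase. How far apart are the two barriers? From B3LYP-D3(BJ)/def2-SVP to B3LYP/6-31G(d)//B3LYP-D3(BJ)/def2-SVP the barrier, counted from the separated molecules, rises by 10.3 kcal/mol; both barriers are in electronic energy in the gas phase.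

Next comes another functional, with one basis set and then another. The calculation gives a 20.9 kcal/mol barrier in electronic energy above the separated molecules at M06-2X/6-31G(d)//B3LYP-D3(BJ)/def2-SVP in the gas phase. For the overall step you find a reaction energy of -26.1 kcal/mol in electronic energy between the separate, relaxed molecules of the two sides at M06-2X/6-31G(d)//B3LYP-D3(BJ)/def2-SVP in the gas phase. And the shift? From B3LYP-D3(BJ)/def2-SVP to M06-2X/6-31G(d)//B3LYP-D3(BJ)/def2-SVP the barrier, counted from the separated molecules, moves by 0.8 kcal/mol: the two values count as about the same; both barriers are in electronic energy in the gas phase.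

Now change the basis set. The saddle point now stands at a 22.5 kcal/mol barrier in electronic energy above the separated molecules at M06-2X/6-311+G(d,p)//B3LYP-D3(BJ)/def2-SVP in the gas phase. The overall step shows a reaction energy of -23.4 kcal/mol in electronic energy between the separate, relaxed molecules of the two sides at M06-2X/6-311+G(d,p)//B3LYP-D3(BJ)/def2-SVP in the gas phase. What is the shift this time? From B3LYP-D3(BJ)/def2-SVP to M06-2X/6-311+G(d,p)//B3LYP-D3(BJ)/def2-SVP the barrier, counted from the separated molecules, rises by 2.4 kcal/mol; both barriers are in electronic energy in the gas phase.

One functional remains, again with two basis sets. You read a 19.9 kcal/mol barrier in electronic energy above the separated molecules at PBE0-D3(BJ)/def2-SVP//B3LYP-D3(BJ)/def2-SVP in the gas phase. Beside it stands a reaction energy of -28.1 kcal/mol in electronic energy between the separate, relaxed molecules of the two sides at PBE0-D3(BJ)/def2-SVP//B3LYP-D3(BJ)/def2-SVP in the gas phase. And against the level of the geometry? From B3LYP-D3(BJ)/def2-SVP to PBE0-D3(BJ)/def2-SVP//B3LYP-D3(BJ)/def2-SVP the barrier, counted from the separated molecules, moves by 0.2 kcal/mol: the two values count as about the same; both barriers are in electronic energy in the gas phase.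

One stop remains. Here the saddle point has a 22.7 kcal/mol barrier in electronic energy above the separated molecules at PBE0-D3(BJ)/def2-TZVP//B3LYP-D3(BJ)/def2-SVP in the gas phase. The overall step comes with a reaction energy of -23.1 kcal/mol in electronic energy between the separate, relaxed molecules of the two sides at PBE0-D3(BJ)/def2-TZVP//B3LYP-D3(BJ)/def2-SVP in the gas phase. What shift do you write down for this one? From B3LYP-D3(BJ)/def2-SVP to PBE0-D3(BJ)/def2-TZVP//B3LYP-D3(BJ)/def2-SVP the barrier, counted from the separated molecules, rises by 2.6 kcal/mol; both barriers are in electronic energy in the gas phase.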